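Which bonds have to be made and broken in `CC(N[CH:6]([OH:4])[CH2:2]C)[C:1](O)=[O:5]>>CC(N[CH:6]=[O:4])[C:1](O)([OH:5])[CH2:2]C`? The class of this step gathers steps that start from one molecule, drawn from two public data sets and recomputed alike, in each of which, as here, a carbon-carbon bond forms, a hydrogen-oxygen bond forms, a carbon-carbon bond breaks, a hydrogen-oxygen bond breaks, a carbon-oxygen single bond becomes a double bond and a carbon-oxygen double bond becomes a single bond. Membership goes by the changing bonds and by which of them share an atom, not by what else the molecule bears; the largest member has 10 non-hydrogen atoms.

Read the labels with me. You make C2-C1 and break C6-C2: the ethyl group passes from C6 to C1. You make O5-H4 and break O4-H4: H4 passes from O4 to O5. Two bonds form and two break, and the remaining changes sit on the oxygens: C6-O4 rises to a double bond, and C1-O5 drops to a single bond.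

What is the reactant? It is alanine with a hydroxypropyl group on its nitrogen. Look at C6, the carbon joined to that nitrogen. It bears one hydrogen, the hydroxyl oxygen O4 with its H4, and C2, the methylene carbon of the ethyl group. Now cross the nitrogen to the acid end. The nitrogen is joined to the alpha carbon, which bears a methyl group and one hydrogen, and that carbon is joined to C1, the carboxyl carbon. C1 bears a hydroxyl group and the doubly bonded oxygen O5.

Which atoms make up the ring at the saddle point? The reacting atoms C1, C2, C6, O4, H4 and O5 form a ring of six atoms there.

And the product? C6 is now a formyl carbon on the nitrogen, with O4 as its carbonyl oxygen, which gives a formamide. C1 now bears the ethyl group and two hydroxyl groups, one of them O5 with the former H4.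

The geometries come from B3LYP-D3(BJ)/def2-SVP; the barriers, electronic energies in the gas phase, count from the minimum at the reactant end of the path. The barrier of this step: 72.0 kcal/mol at B3LYP-D3(BJ)/def2-SVP; 76.8 kcal/mol at ωB97M-V/def2-TZVP; the move, +4.8 kcal/mol. Of its class 178 steps are computed alike: for them that move has a median of +4.3 kcal/mol, and eight of ten lie between +1.9 kcal/mol and +7.0 kcal/mol: this step lies inside that span. For a next step computed alike expect the barrier at ωB97M-V/def2-TZVP within 2.7 kcal/mol of its barrier at B3LYP-D3(BJ)/def2-SVP plus the class's median: in the class itself that held for eight of ten or more of the steps. Taken as it is, this step's barrier at B3LYP-D3(BJ)/def2-SVP misses the one at ωB97M-V/def2-TZVP by 4.8 kcal/mol; the sum with the median, 76.3 kcal/mol, is 0.5 kcal/mol off, within the allowance. This step is one of the 178 steps counted.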